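Look at what sits on the reacting atoms in `c1cc([C:7]#[CH:9])co1.C1CO[BH:6]O1>>c1cc(/[CH:7]=[CH:9]/[B:6]2OCCO2)co1`. On the left you have two molecules. The alkyne carbon C7 carries the furan ring, attached through a ring carbon, while C9 at the other end of the triple bond is the terminal carbon with its one hydrogen. In the second molecule, B6 carries H6 and two ring oxygens, which a two-carbon bridge ties together. On the right, B6 stands on C9 and the former H6 stands on C7, so the furan ring and B6 sit on opposite ends of the new double bond. Which bonds must change? C9-B6 forms, C7-H6 forms, and B6-H6 breaks.

The step drawn here, read from left to right, is a hydroboration of an alkyne by a free monomeric borane, boron and hydrogen adding to one side over four centres.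

What would a forecaster make of these structures, with no calculation in hand? The forecaster reasoned that the two ring oxygens would donate lone-pair density into the empty orbital on B6. That donation should make B6 a weak electrophile and should raise the barrier. The forecaster argued that the triple bond would be accessible to boron, and it argued that the furan ring would ease the polarised transition state. The forecaster expected boron to reach C9 first, and it expected B6-H6 to change later. Both events should run through one transition state in one continuous stage. That transition state should be central.

Now turn to the calculation and follow the path from the reactant end. Energies are given in electronic energy at B3LYP-D3(BJ)/def2-SVP in the gas phase, unless something else is named, and a barrier is counted from the complex of the two partners. Bond orders are Wiberg bond orders in the IAO basis.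

Put your finger on C9-B6, C7-H6 and B6-H6: 2% into the stretch of the path in which the bonds change, the electronic energy at B3LYP-D3(BJ)/def2-SVP in the gas phase stands at 21.8 kcal/mol above the complex of the two partners; C9-B6 is 2.34 Å long (bond order 0.14), C7-H6 is 2.32 Å long (0.00), B6-H6 is 1.20 Å long (0.93).

Where does the transition state lie? The transition state lies at 39% of the stretch of the path in which the bonds change. What do those same three bonds look like there? 39% into the stretch of the path in which the bonds change, the electronic energy at B3LYP-D3(BJ)/def2-SVP in the gas phase stands at 40.5 kcal/mol above the complex of the two partners; C9-B6 is 1.75 Å long (bond order 0.55), C7-H6 is 1.70 Å long (0.17), B6-H6 is 1.27 Å long (0.66). Which of C9-B6 and B6-H6 has moved further at that point? At the transition state, C9-B6 is further along than B6-H6. As to the sequence along the path, the blind forecast that C9-B6 would change before B6-H6 along the path has the numbers leaning in its favour: they put C9-B6 ahead, though not by enough on every measure for a firm call.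

The blind forecast that the transition state would be central does not hold: judged by how far the bond changes have come at the transition state, 34% on average (under 40% early, over 60% late), the transition state is early; the per cent of the stretch says where it lies on the way, which is another measure. The blind forecast that the path would run in one stage holds: the path has a single stage.

How high is the climb? The calculation gives a barrier of 40.7 kcal/mol in electronic energy above the complex of the two partners at ωB97M-V/def2-TZVP//B3LYP-D3(BJ)/def2-SVP in the gas phase. Right beside it stands a barrier of 40.5 kcal/mol in electronic energy above the complex of the two partners at B3LYP-D3(BJ)/def2-SVP in the gas phase. The blind forecast of 30.0 kcal/mol for the barrier in electronic energy above the complex of the two partners at B3LYP-D3(BJ)/def2-SVP in the gas phase came out 10.5 kcal/mol too low.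

Now go on to H6 and C7, with B6 still in view: 75% into the stretch of the path in which the bonds change, the electronic energy at B3LYP-D3(BJ)/def2-SVP in the gas phase stands at 3.7 kcal/mol above the complex of the two partners; C9-B6 is 1.53 Å long (bond order 0.93), C7-H6 is 1.12 Å long (0.82), B6-H6 is 1.76 Å long (0.09). At 75% of that stretch the path is not yet at its end: the energy there lies 51.3 kcal/mol above the minimum at the product end of the path. The step has a reaction energy in electronic energy between the minima at the two ends of the path at B3LYP-D3(BJ)/def2-SVP in the gas phase that comes to -47.6 kcal/mol.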